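Read the drawn reactants first. The methyl member is `C[SiH2:3][C:9](C)=[O:4]` and the 4-nitrophenyl member is `C[C:9](=[O:4])[SiH2:3]c1ccc([N+](=O)[O-])cc1`. In both, Si3 carries two hydrogens, the varied group and the carbonyl carbon C9, and C9 carries a methyl group and a double bond to O4. The step for the methyl member is `C[SiH2:3][C:9](C)=[O:4]>>C[SiH2:3][O:4][C:9]C`. The 4-nitrophenyl member does the same thing on its own atoms: `C[C:9](=[O:4])[SiH2:3]c1ccc([N+](=O)[O-])cc1>>C[C:9][O:4][SiH2:3]c1ccc([N+](=O)[O-])cc1`. Si3-O4 forms and Si3-C9 breaks, so silicon moves from carbon to oxygen, and C9-O4 drops to a single bond. The one change is the group on Si3: methyl in one member, 4-nitrophenyl in the other. That group stands directly on an atom that gains one bond and loses another. In the 4-nitrophenyl group, the ring is joined to Si3 and the nitro group stands at the opposite ring position.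

The forecaster pictured O4 attacking Si3 while Si3 was still bonded to C9. It reasoned that silicon would then take on electron density from the oxygen lone pair. The forecaster argued that a group pulling electron density away from silicon should make it a better acceptor for that oxygen. It thought the 4-nitrophenyl group would pull strongly, and it thought the methyl group would do nothing to help. The forecaster guessed that the 4-nitrophenyl member would have the lower barrier, and it guessed a figure for the gap.

The level is ωB97M-V/def2-TZVP//B3LYP-D3(BJ)/def2-SVP in the gas phase and the energies are given in electronic energy, unless something else is named; a barrier is counted from the minimum at the reactant end of the path. On the ranking of the two members: the blind forecast that the 4-nitrophenyl member would have the lower barrier holds: the barrier in electronic energy above the minimum at the reactant end of the path at ωB97M-V/def2-TZVP//B3LYP-D3(BJ)/def2-SVP in the gas phase for the 4-nitrophenyl member, 26.9 kcal/mol, is lower than that for the methyl member, 29.5 kcal/mol. The blind forecast of 3.0 kcal/mol for the gap by which the 4-nitrophenyl member would lie below the other, both barriers taken in electronic energy above the minimum at the reactant end of the path at ωB97M-V/def2-TZVP//B3LYP-D3(BJ)/def2-SVP in the gas phase, came out 0.4 kcal/mol too large, which counts as a hit. Between the two members, the barrier in electronic energy above the minimum at the reactant end of the path at ωB97M-V/def2-TZVP//B3LYP-D3(BJ)/def2-SVP in the gas phase of the methyl member lies 2.6 kcal/mol above that of the 4-nitrophenyl member.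

Now the two transition states, one bond at a time. For what comes next, the bond orders are of Wiberg's kind, in the IAO basis and the charges are IAO charges, at B3LYP-D3(BJ)/def2-SVP. The group stands on Si3. The bond to ask about next is Si3-O4, the new one. At this new bond, the share of its change in bond order that Si3-O4 has made at the transition state of the 4-nitrophenyl member, 73%, is larger than that at the transition state of the methyl member, 63%. The other bond at Si3 is Si3-C9, the one that breaks. At the breaking bond, the share of its change in bond order that Si3-C9 has made at the transition state of the 4-nitrophenyl member, 61%, is larger than that at the transition state of the methyl member, 50%. Each saddle point also has its place along the path: the transition state of the methyl member is central, and the transition state of the 4-nitrophenyl member is late.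

Charges at the three reacting atoms take one line in these notes: the two members are about the same in the charge on Si3, the charge on C9 and the charge on O4, all at the transition state. The far end of the step gets its own line: the reaction energy in electronic energy between the minima at the two ends of the path at ωB97M-V/def2-TZVP//B3LYP-D3(BJ)/def2-SVP in the gas phase for the 4-nitrophenyl member, 26.2 kcal/mol, and that for the methyl member, 26.3 kcal/mol, are about the same.

One more look at the barriers, from the geometry calculations: the methyl member has a barrier of 36.3 kcal/mol in electronic energy above the minimum at the reactant end of the path at B3LYP-D3(BJ)/def2-SVP in the gas phase for the methyl member. Next to it stands a barrier of 34.8 kcal/mol in electronic energy above the minimum at the reactant end of the path at B3LYP-D3(BJ)/def2-SVP in the gas phase for the 4-nitrophenyl member.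

Does the share of change made by the breaking bond at the transition state go along with the barrier in this pair?

In this pair the lower barrier in electronic energy above the minimum at the reactant end of the path at ωB97M-V/def2-TZVP//B3LYP-D3(BJ)/def2-SVP in the gas phase goes with the larger share of its change in bond order that Si3-C9 has made at the transition state.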